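A: What the forecaster could see were the two structures, the bonds that change, the level, the medium and what was asked. What it could not see was any number of the calculation.

B: Then start from the drawing.

A: The step as drawn is `C[C@@H:6]1[C:3](=O)[CH:9]=[C:8]1C1OCCO1>>C/[CH:6]=[C:8](/C1OCCO1)[CH:9]=[C:3]=O`. The step drawn here, read from left to right, is an electrocyclic ring opening of a cyclobutenone to a vinylketene.

B: Read the reactant for me, atom by atom.

A: It has a four-membered carbon ring made of C3, C6, C8 and C9. C3 carries the carbonyl oxygen, C6 carries the methyl group, and C8 carries a five-membered ring with two oxygens in it. C9 and C8 are joined by the double bond of the four-membered ring.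

B: Is the five-membered ring touched?

A: As drawn, it stays whole on both sides of the arrow.

B: And what has to change in the four-membered ring?

A: C3-C6 breaks, and the ring opens there. C3-C9 rises to a double bond, C8-C6 rises to a double bond, and C9-C8 drops to a single bond. In the drawn product C3 stands between the oxygen and C9 as the middle carbon of the ketene, while C6 keeps its methyl group.

B: What did the forecaster make of the cost of that?

A: The forecaster reasoned that the carbonyl at C3 should accept electron density as the breaking bond stretches. It expected the methyl group on C6 to swing outward and to lower the barrier somewhat, but it mistook the direction: in the drawn product the methyl is cis to C9, so it swings inward. The forecaster judged the group on C8 to be roughly neutral electronically. It expected a barrier somewhat below that of a plain cyclobutene opening.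

B: And the geometry at the top of the climb?

A: The forecaster pictured C3-C6 stretched beyond a normal single bond at the transition state. The forecaster reasoned that a reaction close to thermoneutral should place the transition state centrally on the path.

B: Now the calculation. What kind of path does it find?

A: In the calculation the path runs in one stage, and the transition state has a single imaginary frequency of 579i cm-1.

B: Energies next, so name the terms first.

A: What follows is electronic energy at ωB97M-V/def2-TZVP on geometries from B3LYP-D3(BJ)/def2-SVP in the gas phase wherever nothing else is named, with each barrier counted from the minimum at the reactant end of the path.

B: How high is the climb?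

A: The barrier in electronic energy above the minimum at the reactant end of the path in the gas phase, always with the saddle point and the minima on both sides as optimised at B3LYP-D3(BJ)/def2-SVP, comes to 28.3 kcal/mol at B3LYP-D3(BJ)/def2-SVP, 30.7 kcal/mol at M06-2X/6-311+G(d,p), 30.6 kcal/mol at M06-2X/def2-TZVP, 30.2 kcal/mol at PBE0-D3(BJ)/def2-TZVP and 31.6 kcal/mol at ωB97M-V/def2-TZVP. The blind forecast of 27.0 kcal/mol for the barrier in electronic energy above the minimum at the reactant end of the path at ωB97M-V/def2-TZVP//B3LYP-D3(BJ)/def2-SVP in the gas phase came out 4.6 kcal/mol too low.

B: How do the two ends of the path compare?

A: The step comes with a -2.7 kcal/mol reaction energy in electronic energy between the minima at the two ends of the path at ωB97M-V/def2-TZVP//B3LYP-D3(BJ)/def2-SVP in the gas phase.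

B: What do the continuum models do to the barrier?

A: Toluene comes up twice. Going from the gas phase to a conductor-like polarizable continuum model of toluene at B3LYP-D3(BJ)/def2-SVP, in electronic energy, moves the barrier, counted from the reactant at its lowest located minimum, by 1.0 kcal/mol, which counts as about the same. Going from the gas phase to the SMD (solvation model based on density) continuum model of toluene at B3LYP-D3(BJ)/def2-SVP, in electronic energy, raises the barrier, counted from the reactant at its lowest located minimum, by 1.3 kcal/mol.

B: And acetonitrile?

A: Going from the gas phase to a conductor-like polarizable continuum model of acetonitrile at B3LYP-D3(BJ)/def2-SVP, in electronic energy, raises the barrier, counted from the reactant at its lowest located minimum, by 1.8 kcal/mol. Going from the gas phase to the SMD (solvation model based on density) continuum model of acetonitrile at B3LYP-D3(BJ)/def2-SVP, in electronic energy, raises the barrier, counted from the reactant at its lowest located minimum, by 2.0 kcal/mol.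

B: Back to the bond that breaks. How long is it along the way?

A: The optimised geometries show C3-C6 measuring 1.57 Å at the reactant end of the path and C3-C6 measuring 2.11 Å at the transition state. The forecast of 2.10 Å for C3-C6 came out 0.01 Å too short, which counts as a hit.

B: How far have the bonds come by then?

A: By bond order is meant the Wiberg bond order in the IAO basis, by charge the IAO charge, at B3LYP-D3(BJ)/def2-SVP. The transition state has a bond order of 0.42 for C3-C6 at the transition state, and C3-C6 has covered 57% of the way to its product bond order. Around the chain of the opening ring stand a bond order of 1.34 for C3-C9, a bond order of 1.31 for C8-C6 and a bond order of 1.39 for C9-C8.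

B: So where on the path does the transition state sit?

A: The blind forecast that the transition state would be central holds: the transition state is central.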